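`CC(C)(C)[CH:6]=[C:5]=O.O=[C:8]=[CH:4]F`

Bonds to make: C6-C8 and C5-C4, both running between the two molecules of `CC(C)(C)[CH:6]=[C:5]=O.O=[C:8]=[CH:4]F>>CC(C)(C)[C@@H:6]1[C:5](=O)[C@@H:4](F)[C:8]1=O`. Bonds to rewrite: C6-C5 drops to a single bond, and C4-C8 drops to a single bond. Nothing is lost outright: no atom leaves, and every atom on the left turns up on the right. As drawn, from left to right, this step is a [2+2] cycloaddition of two ketenes to a cyclobutane-1,3-dione.

Note to self: read the left side atom by atom. The ketene `CC(C)(C)[CH:6]=[C:5]=O` has C5 standing between C6 and its oxygen, double-bonded to both, with no hydrogen and no other group on it. C6 is the other end of that unit. It carries one hydrogen and a tert-butyl group, whose quaternary carbon therefore stands directly on C6.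

The second ketene, `O=[C:8]=[CH:4]F`, is built the same way: C8 stands between C4 and its oxygen, again with nothing else on it, and C4 carries one hydrogen and one fluorine atom. Apart from the two ketene oxygens, that fluorine is the only heteroatom in the pair.

Now pair the ends up. Each new bond joins the carbonyl carbon of one ketene to the substituted carbon of the other. C6-C8 ties the carbon with the tert-butyl group to the carbonyl carbon of the second ketene. C5-C4 ties the carbonyl carbon of the first ketene to the carbon with the fluorine. So at C6-C8 one end brings a tert-butyl group and a hydrogen, and the other end brings only its oxygen. At C5-C4 one end brings only its oxygen, and the other brings a fluorine and a hydrogen.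

The product `CC(C)(C)[C@@H:6]1[C:5](=O)[C@@H:4](F)[C:8]1=O` is a four-membered ring, running C6, C5, C4, C8 and back to C6. C5 and C8 each keep their oxygen as a ketone group, and these two carbons share no bond. The tert-butyl group and the fluorine end up on C6 and C4, two ring atoms that also share no bond, and each of those atoms keeps its one hydrogen. Both C6 and C4 are drawn as stereocentres, and each now has a carbonyl carbon on either side of it.

A bond's progress is the share made of its change in Wiberg bond order from end to end of the path; the energies, electronic, in the gas phase, at B3LYP-D3(BJ)/def2-SVP, count from the complex of the two partners. 8.6 kcal/mol is the barrier, -32.6 kcal/mol the reaction energy. At the saddle point C6-C8 measures 1.85 Å (bond order 0.52) and C5-C4 measures 2.77 Å (bond order 0.05). On the mean the two forming bonds have come 30% of their way at the saddle point; the 68 steps of its class computed alike show a median of 39%, eight of ten between 29% and 47%: this step lies at the lower edge of that span. Up to a reaction energy of -27.8 kcal/mol, their median, these steps make up the more downhill half, with saddle points at a median of 33%; the other half at 43%: in this class the bonds have come less far at the saddle points of the more downhill steps; this step is of the more downhill half. Its class beside two others computed alike, in the order of their median reaction energies; each gives that median and the median of how far the bonds have come at the saddle points: a retro-Diels-Alder loss of dinitrogen from a 3,6-dihydropyridazine to a diene, 274 steps: -31.5 kcal/mol, 38%; this step's class, 68 steps: -27.8 kcal/mol, 39%; a loss of dihydrogen from a five-membered ring (a 1,4-elimination across the ring), 128 steps: +10.1 kcal/mol, 47%. In 99 of every 100 steps of this step's class the bond that stands in C6-C8's place is further along at the saddle point than the one in C5-C4's, in 1 the other way round; in 0 the two are level or no call can be made; in this step C6-C8 is the further along.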